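You asked: when the group on the diene is swapped from member to member, what changes along with the barrier?

Start with the drawing, here for the fluoro member: `F/[CH:8]=[CH:4]/[CH:5]=[CH2:6].C1CC1[CH:1]=[O:2]>>F[C@@H:8]1[CH:4]=[CH:5][CH2:6][O:2][C@@H:1]1C1CC1`. The aldehyde `[O:2]=[CH:1]C1CC1` is common to all eight members, and its carbonyl carbon C1 carries the cyclopropyl ring. The diene has two ends. C6 is a bare methylene end in every member, and C8 bears the group that varies. That group sits directly on a reacting atom.

Two bonds form in every member, C8-C1 and C6-O2, and they close a six-membered ring of C8, C4, C5, C6, O2 and C1. In the same step C4-C5 rises to a double bond, C8-C4 drops to a single bond, C5-C6 drops to a single bond, and C1-O2 drops to a single bond.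

The members differ in what C8 carries, and the atom attached to C8 sorts them into four groups. In the hydrogen member, `[CH2:8]=[CH:4][CH:5]=[CH2:6]`, C8 is a second methylene end. The fluoro, chloro and bromo members put a single halogen atom there, as in `C=C/C=C/Cl`. The methyl, cyano and trifluoromethyl members attach through carbon, as in `C=C/C=C/C#N`. The nitro member, `C=C/C=C/[N+](=O)[O-]`, attaches through nitrogen.

Two questions are now open. How high is the barrier in each member, and which other quantity moves with it?

One convention: unless something else is named, an energy here is an electronic energy at ωB97M-V/def2-TZVP on geometries from B3LYP-D3(BJ)/def2-SVP in the gas phase, and a barrier is counted from the separated molecules. Take the fluoro and cyano members as a pair: the barrier in electronic energy above the separated molecules at ωB97M-V/def2-TZVP//B3LYP-D3(BJ)/def2-SVP in the gas phase for the fluoro member, 29.4 kcal/mol, is higher than that for the cyano member, 27.5 kcal/mol. Next stand the trifluoromethyl and chloro members, where the barrier in electronic energy above the separated molecules at ωB97M-V/def2-TZVP//B3LYP-D3(BJ)/def2-SVP in the gas phase for the trifluoromethyl member, 27.6 kcal/mol, and that for the chloro member, 27.5 kcal/mol, are about the same. Turning to the hydrogen and bromo members, the barrier in electronic energy above the separated molecules at ωB97M-V/def2-TZVP//B3LYP-D3(BJ)/def2-SVP in the gas phase for the hydrogen member, 29.0 kcal/mol, is higher than that for the bromo member, 27.1 kcal/mol. The remaining pair is the nitro and methyl members: the barrier in electronic energy above the separated molecules at ωB97M-V/def2-TZVP//B3LYP-D3(BJ)/def2-SVP in the gas phase for the nitro member, 25.5 kcal/mol, is lower than that for the methyl member, 28.3 kcal/mol. That whole set comes with a range of 3.9 kcal/mol between the lowest and the highest value of the barrier in electronic energy above the separated molecules at ωB97M-V/def2-TZVP//B3LYP-D3(BJ)/def2-SVP in the gas phase in the series.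

Which quantity moves with these barriers? Try the reaction energy. Across the series the barrier in electronic energy above the separated molecules at ωB97M-V/def2-TZVP//B3LYP-D3(BJ)/def2-SVP in the gas phase shows no usable straight-line relation with the reaction energy in electronic energy between the separate, relaxed molecules of the two sides at ωB97M-V/def2-TZVP//B3LYP-D3(BJ)/def2-SVP in the gas phase.

Now take the two forming bonds at the saddle point, pair by pair. The optimised structures give 2.05 Å for C8-C1 and 1.98 Å for C6-O2 at the transition state of the fluoro member, beside 2.15 Å for C8-C1 and 1.87 Å for C6-O2 at the transition state of the cyano member. The second pair has 2.12 Å for C8-C1 and 1.92 Å for C6-O2 at the transition state of the trifluoromethyl member, and then 2.08 Å for C8-C1 and 1.96 Å for C6-O2 at the transition state of the chloro member. The third pair has 2.05 Å for C8-C1 and 2.00 Å for C6-O2 at the transition state of the hydrogen member, and then 2.09 Å for C8-C1 and 1.95 Å for C6-O2 at the transition state of the bromo member. The fourth pair has 2.16 Å for C8-C1 and 1.89 Å for C6-O2 at the transition state of the nitro member, and then 2.07 Å for C8-C1 and 1.97 Å for C6-O2 at the transition state of the methyl member.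

Does the C8-C1 distance at the transition state go along with the barrier?

Among the eight members, in every pair that differs in both, the lower barrier in electronic energy above the separated molecules at ωB97M-V/def2-TZVP//B3LYP-D3(BJ)/def2-SVP in the gas phase goes with the longer C8-C1 distance at the transition state; in five further pairs the barrier differs though that distance does not.

And the C6-O2 distance at the transition state?

Among the eight members, in every pair that differs in both, the lower barrier in electronic energy above the separated molecules at ωB97M-V/def2-TZVP//B3LYP-D3(BJ)/def2-SVP in the gas phase goes with the shorter C6-O2 distance at the transition state; in six further pairs the barrier differs though that distance does not.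

A distance is one measure of a forming bond, and bond order is another. By bond order is meant the Wiberg bond order in the IAO basis, at B3LYP-D3(BJ)/def2-SVP. Look at the nitro member, with its group attached through nitrogen: C8-C1 has covered 40% of the way to its product bond order at the transition state of the nitro member, and C6-O2 has covered 46% of the way to its product bond order. Beside it stands the hydrogen member, where C8-C1 has covered 47% of the way to its product bond order at the transition state of the hydrogen member, and C6-O2 has covered 38% of the way to its product bond order. The trifluoromethyl member earns a remark of its own: C8-C1 has covered 43% of the way to its product bond order at the transition state of the trifluoromethyl member, and C6-O2 has covered 44% of the way to its product bond order. C6-O2 and C8-C1 are about equally far along at the transition state of the trifluoromethyl member.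

And where on the path does the saddle point lie? The transition state is central in all eight members.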